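`COc1ccc([C+]([CH:9]=[CH2:2])[CH:1]=[CH2:8])cc1>>COc1ccc(C2=[CH:1][CH2:8][CH2:2][CH+:9]2)cc1`

`c1cc([C+]([CH:9]=[CH2:2])[CH:1]=[CH2:8])co1>>c1cc(C2=[CH:1][CH2:8][CH2:2][CH+:9]2)co1`

The two reactions shown share their class: either one, taken from left to right as drawn, is a 4 pi electrocyclic ring closure of a pentadienyl cation.

The 4-methoxyphenyl member and the 3-furyl member differ in one group: the former carries a 4-methoxyphenyl group where the latter carries a 3-furyl group. On the left-hand side of each reaction stands an open-chain cation. Its unlabelled central carbon bears the formal positive charge, the varied group and two vinyl arms, one with C1 doubly bonded to C8, the other with C9 doubly bonded to C2. On the right-hand side stands a cation with a five-membered ring, made up of the unlabelled carbon, C1, C8, C2 and C9. The new bond is C2-C8, which joins the ends of the two arms and closes the ring. C1-C8 drops to a single bond, and C2-C9 drops to a single bond. The unlabelled carbon now has a double bond to C1, and the formal positive charge stands on C9. On both sides the varied group sits on the unlabelled carbon, an atom whose bonds change, next to C1 and C9; C2 and C8 stand two bonds from that carbon. The 4-methoxyphenyl group is attached through the ring carbon para to its methoxy group, and the 3-furyl group through a ring carbon with one carbon between it and the ring oxygen.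

What is compared throughout is the reaction energy at B3LYP-D3(BJ)/def2-SVP in the gas phase; either member's reaction energy is a difference between the reactant and the product, each at its lowest located minimum: right-hand side less left-hand side; neither kind of energy has structures of its own: structures and harmonic frequencies are those of B3LYP-D3(BJ)/def2-SVP; reaction energies are ranked with their signs, the more negative being the lower, and not ranked at 1.0 kcal/mol or less apart; free energy is meant at 298.15 K, with each molecule as an ideal gas at 1 atm.

The 4-methoxyphenyl member's reaction energy in electronic energy amounts to -2.8 kcal/mol, the 3-furyl member's to -7.4 kcal/mol; the two differ by 4.6 kcal/mol, with the 3-furyl member the lower.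

The 4-methoxyphenyl member has a reaction energy of -2.6 kcal/mol in free energy, the 3-furyl member one of -6.9 kcal/mol, so that the 3-furyl member lies 4.3 kcal/mol lower.

Subtracting the 4-methoxyphenyl member's reaction energy from the 3-furyl member's gives the energy of a formal exchange: the 3-furyl member's reaction forwards, the 4-methoxyphenyl member's backwards.

As the kind of energy changes, the 4-methoxyphenyl member's reaction energy shifts by +0.2 kcal/mol, the 3-furyl member's by +0.5 kcal/mol; that takes the difference from -4.6 kcal/mol to -4.3 kcal/mol: a change of 0.3 kcal/mol.

Within the class (46 counted pairs from 33 reactions), by size, reaction energies shift by 1.1 kcal/mol in the median and differences change by 0.5 kcal/mol; eight in ten differences change by no more than 1.1 kcal/mol; a lower member is named in electronic energy in 44 pairs; in free energy that member stays lower in 43, gives way in none, and the call is too close in 1; this pair was itself counted for the class.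

For one more pair from the class, take the difference in free energy to be its value in electronic energy: within 1.1 kcal/mol of that value eight times out of ten; the lower member stays the lower in 43 of 44 pairs that can be ranked; one reaction energy alone shifts by 1.1 kcal/mol in the median, at least double the 0.5 kcal/mol of a difference; what is measured is the change of the kind of energy, not the error of the harmonic treatment.

Carried over unchanged, this pair's difference would be off by 0.3 kcal/mol, within the 1.1 kcal/mol allowed; the ranking is the same both times: the 3-furyl member lies lower in electronic energy and in free energy.

How often such an estimate holds was counted on some computed cases of the class; for further cases it may hold less often.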